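Note to self: start at the reactant end of the path, every bond still as drawn on the left: `c1ccc([C:1]#[N+:4][CH2-:8])cc1.COC(=O)OC[C:3]#[CH:6]>>COC(=O)OC[C:3]1=[CH:6][C:1](c2ccccc2)=[N:4][CH2:8]1`. As drawn, from left to right, this step is a 1,3-dipolar cycloaddition of a nitrile ylide to an alkyne.

Take the ylide: `c1ccc([C:1]#[N+:4][CH2-:8])cc1`. A phenyl group hangs on C1. C1 sits in a triple bond to N4, which carries the formal plus charge. On its other side N4 is bonded to C8, a methylene end with two hydrogens and the formal minus charge. The reacting atoms of this partner are C1, N4 and C8 in a row, with the phenyl group at one end and hydrogens at the other.

The other partner is `COC(=O)OC[C:3]#[CH:6]`. Its triple bond joins C3 and C6. C6 is the terminal carbon and bears one hydrogen. C3 bears a methylene group, and on that methylene sits a methyl carbonate, attached through oxygen. This molecule has no formal charges. Counting hydrogens on the reacting carbons: two on C8, one on C6, none on C1 or C3.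

Now the bonds. Two bonds form, both between carbons: C1-C6 joins the phenyl-bearing carbon of the ylide to the hydrogen-bearing end of the alkyne, and C8-C3 joins the methylene end to the carbon with the carbonate side chain. Nothing is drawn as breaking outright. C6-C3, triple in the alkyne, stands as a double bond in the product, and the carbon-nitrogen triple bond of the ylide stands as a double bond there as well.

The product is `COC(=O)OC[C:3]1=[CH:6][C:1](c2ccccc2)=[N:4][CH2:8]1`. Its ring has five members, four carbons and one nitrogen. Walking round it from the nitrogen: N4, C1, C6, C3, C8, and back to N4. C1 keeps the phenyl group, with a double bond to N4 and a single bond to C6. C6 keeps its hydrogen and has the double bond to C3. C3 keeps the side chain, methylene and carbonate untouched, and has a single bond to C8. C8 is still a methylene, now between N4 and C3. The formal charges of the ylide are gone: the product is drawn neutral.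

How far along the path between these two ends does the saddle point lie?

Counted from the complex of the two partners, the energies are electronic, at B3LYP-D3(BJ)/def2-SVP in the gas phase; how far a bond has come is measured by the share made of its change in Wiberg bond order from end to end of the path. This step's barrier is 7.8 kcal/mol and its reaction energy -91.3 kcal/mol. The saddle point in numbers: C1-C6 2.41 Å (bond order 0.21) and C8-C3 2.61 Å (bond order 0.17). 18%: so far, on the mean, the two forming bonds have come at the saddle point; over 207 steps of the class, computed alike, the median is 19%, and the middle eight tenths run from 16% to 20%: this step lies inside that span. Up to a reaction energy of -86.8 kcal/mol, their median, these steps make up the more downhill half, with saddle points at a median of 18%; the other half at 19%: within a point of each other: in this class the two halves do not part; this step is of the more downhill half. Beside two other classes computed alike, from the most downhill on, each with its median reaction energy and the median of how far the bonds have come at its saddle points: this step's own class, 207 steps: -86.8 kcal/mol, 19%; 379 steps of the kind a [2+2] cycloaddition of a ketene with a carbonyl compound to a beta-lactone: -30.4 kcal/mol, 34%; 78 steps of the kind a selenoxide syn elimination: -6.5 kcal/mol, 46%. Within 3 points of the median of this step's class: there lie eight of ten or more of its steps, and so much a next step of the class has to allow for.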